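`CC[C@H:6]1[CH2:2][CH:8]=[N:5]1>>CC/[CH:6]=[N:5]/[CH:8]=[CH2:2]`

`Fc1ccc([C@@H:6]2[CH2:2][CH:8]=[N:5]2)cc1>>Fc1ccc(/[CH:6]=[N:5]/[CH:8]=[CH2:2])cc1`

As drawn, from left to right, either reaction is a four-electron ring opening of a 1-azetine.

Both reactions share one core: a four-membered ring of three carbon atoms and one nitrogen atom, with one carbon-nitrogen double bond in it. Around the ring, N5 is double-bonded to C8, C8 carries one hydrogen and is bonded to the methylene carbon C2, C2 is bonded to C6, and C6 is singly bonded to N5. In both reactions C2-C6 breaks, and no new bond forms between atoms that were apart. In the same step, C8-N5 drops to a single bond, C2-C8 rises to a double bond, and N5-C6 rises to a double bond. The one group that differs sits directly on C6, an atom that loses a bond; C6 also carries one hydrogen. The ethyl member has an ethyl group there. The 4-fluorophenyl member has a benzene ring there, bonded through the ring carbon opposite the fluorine. Each product is an open-chain azadiene: along C6, N5, C8 and C2 the bonds run double, single, double, with C2 as a terminal methylene and the group of that member still on C6.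

One set of geometries, from B3LYP-D3(BJ)/def2-SVP, serves both levels; gaps of 1.0 kcal/mol or less are left uncalled; the barriers are given in electronic energy, in the gas phase; both members' barriers are counted from the reactant at its lowest located minimum.

The ethyl member comes to a barrier of 31.9 kcal/mol at B3LYP-D3(BJ)/def2-SVP, the 4-fluorophenyl member to one of 25.5 kcal/mol; between the two lies a gap of 6.4 kcal/mol, the 4-fluorophenyl member being the lower.

The barriers at B3LYP-D3(BJ)/def2-TZVP are 30.1 kcal/mol for the ethyl member and 24.0 kcal/mol for the 4-fluorophenyl member: the two lie 6.1 kcal/mol apart, and the 4-fluorophenyl member has the lower barrier.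

The ethyl member's barrier moves by -1.8 kcal/mol from B3LYP-D3(BJ)/def2-SVP to B3LYP-D3(BJ)/def2-TZVP, the 4-fluorophenyl member's by -1.5 kcal/mol; the gap, the 4-fluorophenyl member's barrier less the ethyl member's, goes from -6.4 kcal/mol to -6.1 kcal/mol: a move of 0.3 kcal/mol.

Taking the counted pairs of the class together, 399 pairs of 336 reactions, the median size of a barrier's move is 1.3 kcal/mol, that of a gap's move 0.3 kcal/mol; 1.0 kcal/mol or less is the move of eight gaps in ten; the order that is called at B3LYP-D3(BJ)/def2-SVP, in 266 pairs, stands at B3LYP-D3(BJ)/def2-TZVP in 243, is turned round in none and is too close to call in 23; the count takes in this pair too.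

Should a further pair of this class come up, the gap at B3LYP-D3(BJ)/def2-TZVP is estimated as the gap at B3LYP-D3(BJ)/def2-SVP, plus or minus 1.0 kcal/mol in eight cases of ten; a barrier by itself moves by 1.3 kcal/mol in the median, at least twice as far as a gap (0.3 kcal/mol); the 1.0 kcal/mol comes from the spread of the gaps' moves and says nothing of the error of either level.

For this pair the gap's move is 0.3 kcal/mol: within the 1.0 kcal/mol that covers eight cases of ten; and the order stands: the lower barrier is the 4-fluorophenyl member's at B3LYP-D3(BJ)/def2-SVP and at B3LYP-D3(BJ)/def2-TZVP.

How often such an estimate holds was counted on some computed cases of the class; for further cases it may hold less often.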